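`CCO[C:1]1=[CH:7][C:2](=O)[C@H:6]1C#N`

Which bonds have to be made and which broken among C1, C2, C6 and C7? You can read that off the reaction as drawn: `CCO[C:1]1=[CH:7][C:2](=O)[C@H:6]1C#N>>CCO/[C:1]([CH:7]=[C:2]=O)=[CH:6]/C#N`. As drawn, from left to right, this step is an electrocyclic ring opening of a cyclobutenone to a vinylketene.

Let us take the changes one bond at a time. C2-C6 breaks, and it is the only bond on the list that goes entirely. Does any new connection form between atoms that start apart? None does, and you can check that by comparing the two structures: every other change is a change of order between atoms that are already joined. C2-C7 rises to a double bond. C1-C6 rises to a double bond. C7-C1 drops to a single bond.

Now draw the reactant for yourself. What do you see? It has a four-membered ring. Walk around it and you pass C1, C7, C2 and C6, then come back to C1. The double bond of the ring joins C1 and C7, and C2 is the carbonyl carbon, with its oxygen outside the ring. Every bond of that ring appears on our list of changes, so no ring bond is left as drawn.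

What do these atoms carry? C1 bears the ethoxy group, attached through its oxygen. C7 bears a single hydrogen and nothing else. C2 bears only the carbonyl oxygen. C6 bears a hydrogen and the cyano group, and it is drawn as a stereocentre. So the ethoxy group and the cyano group stand on neighbouring ring atoms, C1 and C6, and C2 is bonded to C6 on one side and C7 on the other.

And the product? It is an open chain with no ring left. At one end you find the ethoxy-bearing C1, double-bonded to C6, and C6 still holds its hydrogen and its cyano group. It is no longer a stereocentre, since it now carries a double bond. From C1 the chain runs on through C7, which keeps its hydrogen, to C2. That atom now has two double bonds, one to C7 and one to its oxygen, and this is the ketene end of the molecule.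

Counted from the minimum at the reactant end of the path, the energies are electronic, at B3LYP-D3(BJ)/def2-SVP in the gas phase; how far a bond has come is measured by the share made of its change in Wiberg bond order from end to end of the path. 18.4 kcal/mol is the barrier, -1.9 kcal/mol the reaction energy. The saddle point in numbers: C2-C6 2.19 Å (bond order 0.35). At the saddle point the breaking bond has come 62% of its way; its class, 632 steps computed alike, has a median of 59%, with eight of ten from 56% to 63%: this step lies at the upper edge of that span. Cut in two at their median reaction energy, -1.5 kcal/mol, these steps part so: the half with the lower reaction energies has its saddle points at a median of 58%, the other half at 60%: in this class the bonds have come less far at the saddle points of the steps with the lower reaction energies; this step is of the half with the lower reaction energies. Taken class by class, 87 classes computed alike: the classes' saddle points lie at a median of 27% in the third with the most downhill median reaction energies (-107.9 kcal/mol to -31.5 kcal/mol), 39% in the middle third, 51% in the third at the uphill end (-9.5 kcal/mol to +39.7 kcal/mol); this step's class, at -1.5 kcal/mol, belongs to the last third; for related steps textbooks know this direction, the more downhill the earlier the saddle point, as the Hammond postulate.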